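What sits on the atoms that react? Take the step as drawn: `C[C:8]1=[C:1](C(F)(F)F)[C@H:11]2[CH:4]=[CH:3][C@@H:7]1[C:9](=O)[O:10]2>>O=[C:9]=[O:10].C[c:8]1[cH:7][cH:3][cH:4][cH:11][c:1]1C(F)(F)F`. C7 carries the carbonyl carbon C9, and C11 carries the ring oxygen O10, while C9 and O10 are bonded to each other. The methyl group stands on C8, next to C7. The trifluoromethyl group stands on C1, next to C11. Two bonds break, C7-C9 and C11-O10. C9 leaves with O10 as `O=C=O`, and the six ring carbons remain as `Cc1ccccc1C(F)(F)F`.

As drawn, from left to right, this step is a retro-Diels-Alder loss of carbon dioxide from the bicyclic adduct of a 2-pyrone and an alkyne.

What could one claim from the drawing alone? The forecaster reasoned that a new aromatic ring and a very stable small molecule would make the reaction strongly exothermic. The forecaster pictured both bonds breaking in one asynchronous event. It expected the carbon-oxygen bond to be the weaker one. It reasoned that the growing aromatic ring and the carbonyl already in place would ease the passage.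

Those are claims, and a claim needs a convention before it can be tested. Here energies are given in electronic energy at ωB97M-V/def2-TZVP//B3LYP-D3(BJ)/def2-SVP in the gas phase, unless something else is named, and a barrier is counted from the reactant at its lowest located minimum.

How high is the saddle point, then? The calculation arrives at a barrier of 19.4 kcal/mol in electronic energy above the reactant at its lowest located minimum at ωB97M-V/def2-TZVP//B3LYP-D3(BJ)/def2-SVP in the gas phase. As to that climb, the blind forecast of 26.0 kcal/mol for the barrier in electronic energy above the reactant at its lowest located minimum at ωB97M-V/def2-TZVP//B3LYP-D3(BJ)/def2-SVP in the gas phase was 6.6 kcal/mol too high.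

But is a bare electronic energy what one should quote? Vibrations at their zero point have to be asked about first, and with them the step shows a barrier of 17.5 kcal/mol in electronic energy with zero-point energy above the reactant at its lowest located minimum at ωB97M-V/def2-TZVP//B3LYP-D3(BJ)/def2-SVP in the gas phase. What about thermal energy? The enthalpy scale gives a barrier of 17.7 kcal/mol in enthalpy above the reactant at its lowest located minimum at ωB97M-V/def2-TZVP//B3LYP-D3(BJ)/def2-SVP in the gas phase.

The free energy of activation is the difference in Gibbs free energy between the saddle point and the reactant, the quantity that enters a rate expression. Treating all modes as harmonic, the calculation yields a barrier of 17.4 kcal/mol in free energy (harmonic, 1 atm) above the reactant at its lowest located minimum at ωB97M-V/def2-TZVP//B3LYP-D3(BJ)/def2-SVP in the gas phase. Does the standard state matter? Its change gives a barrier of 17.4 kcal/mol in free energy (harmonic, 1 M) above the reactant at its lowest located minimum at ωB97M-V/def2-TZVP//B3LYP-D3(BJ)/def2-SVP in the gas phase. And the soft vibrations, which a harmonic model may treat poorly? Their other treatment gives a barrier of 17.4 kcal/mol in free energy (low modes after Grimme, 1 atm) above the reactant at its lowest located minimum at ωB97M-V/def2-TZVP//B3LYP-D3(BJ)/def2-SVP in the gas phase. With both choices changed, the value stands as a barrier of 17.4 kcal/mol in free energy (low modes after Grimme, 1 M) above the reactant at its lowest located minimum at ωB97M-V/def2-TZVP//B3LYP-D3(BJ)/def2-SVP in the gas phase.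

Where does the step lead? The path spans a reaction energy of -46.6 kcal/mol in electronic energy between the minima at the two ends of the path at ωB97M-V/def2-TZVP//B3LYP-D3(BJ)/def2-SVP in the gas phase. The same path shows a reaction energy of -52.5 kcal/mol in electronic energy between the minima at the two ends of the path at B3LYP-D3(BJ)/def2-SVP in the gas phase. The products, once apart, give a reaction energy of -43.1 kcal/mol in electronic energy between the separate, relaxed molecules of the two sides at ωB97M-V/def2-TZVP//B3LYP-D3(BJ)/def2-SVP in the gas phase. The blind forecast of -42.0 kcal/mol for the reaction energy in electronic energy between the separate, relaxed molecules of the two sides at ωB97M-V/def2-TZVP//B3LYP-D3(BJ)/def2-SVP in the gas phase was 1.1 kcal/mol too high, which counts as a hit.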